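`C[S@@+:2]([CH2-:3])[CH2:8][CH2:7]c1ccco1`

Which of H7-C3, H7-C7 and C8-S2 have to be made, and which broken, in `C[S@@+:2]([CH2-:3])[CH2:8][CH2:7]c1ccco1>>C[S:2][CH3:3].c1coc([CH:7]=[CH2:8])c1`?

As drawn, from left to right, this step is an alpha',beta elimination of a free sulfonium ylide over five centres, the ylide carbon taking the beta hydrogen, giving an alkene and a sulfide.

What does the left side hold? It holds one molecule, the sulfonium ylide. S2 carries a formal positive charge and three carbons: a methyl group, C3 and C8. C3 is a methylene carbon with a formal negative charge. C8 is a methylene carbon linking S2 to C7. C7 is a further methylene carbon, holding H7 and a furan ring, joined at the ring carbon next to the ring oxygen.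

What stands on the right side? There are two neutral molecules. The sulfide is dimethyl sulfide, `C[S:2][CH3:3]`, with S2 between its original methyl group and C3, which is now a methyl carbon. The alkene is `[CH2:8]=[CH:7]c1ccco1`, a furan ring with a vinyl group: C7 holds the ring and C8 is the terminal methylene carbon.

Which bonds differ between the two sides? H7-C3 forms. H7-C7 breaks: H7 passes to C3. C8-S2 breaks, parting the sulfide from the alkene. C7-C8 rises to a double bond.

All energies are electronic energies in the gas phase; only the level of the energy changes: the geometries are those of B3LYP-D3(BJ)/def2-SVP; each reaction energy is taken between the separate, relaxed molecules of the two sides. This step's reaction energy is -35.6 kcal/mol at B3LYP-D3(BJ)/def2-SVP and -32.3 kcal/mol at ωB97M-V/def2-TZVP: the reaction energy shifts by +3.3 kcal/mol. In this class, with 50 steps counted, the shift has its median at +3.0 kcal/mol; +0.4 kcal/mol to +4.4 kcal/mol holds eight of ten; this step, one of those counted, lies inside that span. For a further step of this class, the estimate of the reaction energy at ωB97M-V/def2-TZVP is the value at B3LYP-D3(BJ)/def2-SVP plus 3.0 kcal/mol, with a margin of 2.6 kcal/mol (how far the span above reaches from its median); it is the shift's spread that the margin measures: how near either level comes to the true value is another matter. Applied to this step, the rule turns -35.6 kcal/mol into -32.6 kcal/mol (plus 3.0 kcal/mol); at ωB97M-V/def2-TZVP the calculation gives -32.3 kcal/mol; 0.3 kcal/mol apart, inside the margin.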